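Question: how far can the median barrier of a class stand in for the barrier of one of its members?

The case is `C[c:8]1[cH:2]o[c:6](N)[c:1]1O>>C[C:8]1=[C:1](O)[C@@:6]2(N)O[C@H:2]21`, and the answer starts from the drawings. The reactant `C[c:8]1[cH:2]o[c:6](N)[c:1]1O` is a ring of five atoms, one of them oxygen. C6 and C2 are the two carbons on either side of that oxygen. C6 carries the amino group and C2 a hydrogen. C1, next to C6, holds the hydroxyl group, and C8, between C1 and C2, holds the methyl group. In the product `C[C:8]1=[C:1](O)[C@@:6]2(N)O[C@@H:2]12` C6 and C2 are joined directly. C6-C2 forms across the ring, so two small rings arise that have this new bond as their joint edge. One holds C6, C2 and the oxygen. The other holds C6, C1, C8 and C2, four carbons. Within the four-carbon ring the product is drawn with a double bond between C1 and C8 and with single bonds from C1 to C6 and from C8 to C2. At the transition state C6 and C2 form a ring of three atoms with the spectator oxygen, while the reacting atoms C6, C1, C8 and C2 form the four-carbon ring. One bond forms, and the drawings show no bond that is cut.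

How high is the climb for this closure? For what comes next, energies are given in electronic energy at ωB97M-V/def2-TZVP//B3LYP-D3(BJ)/def2-SVP in the gas phase, unless something else is named, and a barrier is counted from the minimum at the reactant end of the path. The calculation finds an 82.6 kcal/mol barrier in electronic energy above the minimum at the reactant end of the path at ωB97M-V/def2-TZVP//B3LYP-D3(BJ)/def2-SVP in the gas phase. Where does the product lie? The path ends with a reaction energy of 56.7 kcal/mol in electronic energy between the minima at the two ends of the path at ωB97M-V/def2-TZVP//B3LYP-D3(BJ)/def2-SVP in the gas phase. As to the place of the top along the path, the saddle point is central.

Now the card, as somebody meets it who has nothing computed for the case itself. The members of the class share this much: C6-C2 forms, and C6-C1 and C1-C8 and C8-C2 change their bond order, from one reactant molecule, in the RGD1 data set, computed anew at B3LYP-D3(BJ)/def2-SVP. Nothing else is shared by rule. The numbers of the class are counted over the 39 reactions of this class from the RGD1 data set that we have computed anew, each with a path of our own that joins its two ends. The anchor is a median barrier of the class of 86.2 kcal/mol in electronic energy above the minimum at the reactant end of the path. Toward the bottom of the spread stands a 10th-percentile barrier of the class of 75.5 kcal/mol. On the side of the products the card has a median reaction energy of the class of 57.2 kcal/mol in electronic energy.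

What does the card say for this reaction when the reaction itself is taken out of the count? In the comparison, the class card's estimate of 86.3 kcal/mol for the barrier in electronic energy above the minimum at the reactant end of the path at ωB97M-V/def2-TZVP//B3LYP-D3(BJ)/def2-SVP in the gas phase, made without this reaction, came out 3.7 kcal/mol too high. How good is such a stand-in across the members? The test of the card yields a mean absolute error of 5.7 kcal/mol for the card's own estimate of the barrier in electronic energy (the median of the other members), each member left out in turn. In the same test, for 23% of the members the left-out estimate lies within two kcal/mol of the calculated barrier.

Last, the length of the new bond. How wide is the range on the card? It runs from a 10th-percentile C6-C2 length of 1.82 Å at the transition states of the class to a 90th-percentile C6-C2 length of 1.94 Å. For the case at hand, the class card's estimate of 1.86 Å for C6-C2 at the transition state, made without this reaction, came out 0.06 Å too short. The optimised saddle point of this reaction has C6-C2 measuring 1.92 Å at the transition state.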